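3-fluorophenyl member: `C[N:7]1[C:8](=[O:9])[C:6](=O)[C:3](Cl)=[C:1]1c1cccc(F)c1>>C/[N:7]=[C:1](\c1cccc(F)c1)[C:3](Cl)=[C:6]=O.[C-:8]#[O+:9]`

Pentafluorophenyl member: `C[N:7]1[C:8](=[O:9])[C:6](=O)[C:3](Cl)=[C:1]1c1c(F)c(F)c(F)c(F)c1F>>C/[N:7]=[C:1](\c1c(F)c(F)c(F)c(F)c1F)[C:3](Cl)=[C:6]=O.[C-:8]#[O+:9]`

The two reactions shown share their class: either one, taken from left to right as drawn, is a loss of carbon monoxide from a pyrrole-2,3-dione to an imidoylketene.

Same in both members: the left-hand side is a single molecule, a five-membered ring of one nitrogen and four carbons, and the right-hand side is two molecules. Ring atoms in order: N7, C8, C6, C3, C1, closing back onto N7. N7 carries a methyl group, C8 is a carbonyl carbon with O9, C6 is a second carbonyl carbon, C3 carries the chlorine, and C3-C1 is the ring's double bond. On the right there is no five-membered ring: one product is carbon monoxide, made of C8 and O9, and the other is the open-chain imidoylketene, with the chain N7, C1, C3, C6.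

Bond changes, the same for both members: N7-C8 and C8-C6 are lost. The right-hand side has double bonds at N7-C1 and C6-C3, both single on the left. C3-C1 is a single bond on the right. C8-O9 is double on the left and triple on the right.

The one changed group is the aryl ring on C1: 3-fluorophenyl in the 3-fluorophenyl member, pentafluorophenyl in the pentafluorophenyl member. On both sides of each reaction it is bonded directly to C1, an atom whose bonds change. Its fluorine atoms stand further off, on the aryl carbons.

Gas phase and electronic energy are common to the four reaction energies; lower means more negative or less positive, and a lower member is named only where the two differ by more than 1.0 kcal/mol; the same structures, those optimised at B3LYP-D3(BJ)/def2-SVP, are used at both levels; for both members the reaction energy is taken between the separate, relaxed molecules of the two sides, right-hand side less left-hand side.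

At B3LYP-D3(BJ)/def2-SVP the 3-fluorophenyl member shows a reaction energy of 46.4 kcal/mol, the pentafluorophenyl member one of 43.8 kcal/mol, so that the pentafluorophenyl member lies 2.6 kcal/mol lower.

The 3-fluorophenyl member's reaction energy at B3LYP-D3(BJ)/def2-TZVP amounts to 37.9 kcal/mol, the pentafluorophenyl member's to 35.1 kcal/mol: a difference of 2.8 kcal/mol, and the pentafluorophenyl member lies lower.

Run the pentafluorophenyl member's reaction forwards and the 3-fluorophenyl member's backwards, on paper: the energy of that exchange is the pentafluorophenyl member's reaction energy less the 3-fluorophenyl member's.

From B3LYP-D3(BJ)/def2-SVP to B3LYP-D3(BJ)/def2-TZVP, -8.5 kcal/mol is the shift of the 3-fluorophenyl member's reaction energy and -8.7 kcal/mol that of the pentafluorophenyl member's; the difference reads -2.6 kcal/mol at B3LYP-D3(BJ)/def2-SVP and -2.8 kcal/mol at B3LYP-D3(BJ)/def2-TZVP and so changes by 0.2 kcal/mol.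

In this class, where 202 pairs of 139 reactions are counted, this change of level shifts a reaction energy by 9.1 kcal/mol and the difference within a pair by 0.3 kcal/mol, median sizes; in eight pairs out of ten the difference changes by at most 0.5 kcal/mol; of 150 pairs with a lower member at B3LYP-D3(BJ)/def2-SVP, that member is still the lower at B3LYP-D3(BJ)/def2-TZVP in 143, the other one in none, and the call is too close in 7; this pair is part of that count.

For a pair of the class that was not counted, the difference at B3LYP-D3(BJ)/def2-TZVP can be put equal to the one at B3LYP-D3(BJ)/def2-SVP, a rule that is off by 0.5 kcal/mol or less eight times out of ten; the lower member stays the lower in 143 of 150 pairs that can be ranked; single reaction energies are shifted at least twice as much, 9.1 kcal/mol against 0.3 kcal/mol in the median; the 0.5 kcal/mol reflects how the differences scatter, not how accurate either level is.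

In this pair the difference changes by 0.2 kcal/mol, within the rule's 0.5 kcal/mol; at B3LYP-D3(BJ)/def2-SVP as at B3LYP-D3(BJ)/def2-TZVP, the lower reaction energy belongs to the pentafluorophenyl member.

How often such an estimate holds was counted on some computed cases of the class; for further cases it may hold less often.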